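How high is the barrier when a ring carbon radical closes onto the allyl group on its neighbour? Here are the two structures as the reaction draws them: `c1ccc([C@@H](OC(CC(C)C)=O)c2[c:6]c(OC[CH:4]=[CH2:5])c(C(=O)O)c([nH]2)=O)cc1>>C1[C@H:4]([CH2:5])[c:6]2c([nH]c(c(c2O1)C(O)=O)=O)[C@H](OC(=O)CC(C)C)c1ccccc1`. The step is an attack of an aryl radical on an allyl group that closes a five-membered ring.

Let us read the reactant at the board. C6 sits in a six-membered ring that also holds a nitrogen, and it carries the open valence, with no hydrogen on it. One neighbour of C6 bears the ether oxygen of the allyl group; the other bears the carbon with the phenyl ring and the ester group. From that oxygen we count a methylene carbon, then C4, then the terminal C5. C4 and C5 share the double bond.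

One bond forms, C4-C6, and nothing breaks. C5-C4 falls to a single bond. In the product, C4 belongs to the new ring, and C5 is a methylene end outside it, carrying the open valence.

How close are C6 and C4 at the saddle, and what does the double bond look like there? The saddle point has C4-C6 of length 2.42 Å at the transition state, beside C5-C4 at 1.34 Å at the saddle. For comparison, the drawn double bond has C5-C4 measuring 1.32 Å at the path's start, and the drawn single bond has C5-C4 at 1.49 Å at the product end. The new ring bond shows C4-C6 at 1.51 Å at the product end of the path.

Now we come to the energies: the measure is gas-phase electronic energy, from the starting minimum. OrbMol v2 (a neural network potential) yielded geometries and energies. For this ring closure, the computation yields a 1.3 kcal/mol barrier. And where does the step end? We find a reaction energy of -38.8 kcal/mol, from one end of the path to the other. The barrier belongs to one starting conformer. The potential approximates ωB97M-V with def2-TZVPD.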